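`C1CO[B:8]([CH2:5][CH:4]=[CH2:7])O1.CC[CH:3]=[O:1]`

I start with the ring in which the bonds change. At the saddle point the reacting atoms form a ring of six: O1, C3, C7, C4, C5, B8. Its shape there is a boat. I trace it from the two molecules. One is the allyl boronate `C1CO[B:8]([CH2:5][CH:4]=[CH2:7])O1`. The other is the aldehyde `CC[CH:3]=[O:1]`.

Now I go bond by bond. C7 is the free methylene end of the allyl group, and C3 is the carbonyl carbon. C7-C3 forms. The carbonyl oxygen meets boron, and B8-O1 forms. The allyl group leaves boron at its other end, and C5-B8 breaks. The rest is a change of bond order. C4-C5 rises to a double bond. C7-C4 drops to a single bond. O1-C3 drops to a single bond. I check this against the product, `CC[C@H:3]([CH2:7][CH:4]=[CH2:5])[O:1][B:8]1OCCO1`. The allyl group is turned end for end, and the oxygen carries the boron. Good.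

I need a convention for the energies: barriers are counted from the separated molecules; unless something else is named they are given in electronic energy, in the gas phase, at B3LYP-D3(BJ)/def2-SVP. The saddle point and the minima on both sides were optimised at that level. Every other level here is a single point on those geometries.

What is open? By how much does the barrier of this one step differ when I go to each of the other levels? And which way?

I take the shifts one level at a time. To begin, in electronic energy in the gas phase, the change from B3LYP-D3(BJ)/def2-SVP to B3LYP/6-31G(d)//B3LYP-D3(BJ)/def2-SVP raises the barrier, counted from the separated molecules, by 8.6 kcal/mol. Next, in electronic energy in the gas phase, the change from B3LYP-D3(BJ)/def2-SVP to M06-2X/6-31G(d)//B3LYP-D3(BJ)/def2-SVP moves the barrier, counted from the separated molecules, by 1.0 kcal/mol, which counts as about the same. Going on, in electronic energy in the gas phase, the change from B3LYP-D3(BJ)/def2-SVP to M06-2X/6-311+G(d,p)//B3LYP-D3(BJ)/def2-SVP raises the barrier, counted from the separated molecules, by 3.2 kcal/mol. Then, in electronic energy in the gas phase, the change from B3LYP-D3(BJ)/def2-SVP to M06-2X/def2-TZVP//B3LYP-D3(BJ)/def2-SVP raises the barrier, counted from the separated molecules, by 3.1 kcal/mol. For the remaining level, in electronic energy in the gas phase, the change from B3LYP-D3(BJ)/def2-SVP to PBE0-D3(BJ)/def2-SVP//B3LYP-D3(BJ)/def2-SVP lowers the barrier, counted from the separated molecules, by 2.7 kcal/mol.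

Now the barriers themselves, in the same order. My starting value is a barrier in electronic energy above the separated molecules at B3LYP-D3(BJ)/def2-SVP in the gas phase that comes to 6.6 kcal/mol. Next I have a barrier in electronic energy above the separated molecules at B3LYP/6-31G(d)//B3LYP-D3(BJ)/def2-SVP in the gas phase that comes to 15.2 kcal/mol. After it I write down a barrier in electronic energy above the separated molecules at M06-2X/6-31G(d)//B3LYP-D3(BJ)/def2-SVP in the gas phase that comes to 5.6 kcal/mol. Beside that stands a barrier in electronic energy above the separated molecules at M06-2X/6-311+G(d,p)//B3LYP-D3(BJ)/def2-SVP in the gas phase that comes to 9.8 kcal/mol. Then comes a barrier in electronic energy above the separated molecules at M06-2X/def2-TZVP//B3LYP-D3(BJ)/def2-SVP in the gas phase that comes to 9.7 kcal/mol. The list ends with a barrier in electronic energy above the separated molecules at PBE0-D3(BJ)/def2-SVP//B3LYP-D3(BJ)/def2-SVP in the gas phase that comes to 3.9 kcal/mol.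

How much energy does the step set free? To start, I find a reaction energy in electronic energy between the separate, relaxed molecules of the two sides at B3LYP-D3(BJ)/def2-SVP in the gas phase that comes to -42.2 kcal/mol. The next entry is a reaction energy in electronic energy between the separate, relaxed molecules of the two sides at B3LYP/6-31G(d)//B3LYP-D3(BJ)/def2-SVP in the gas phase that comes to -35.2 kcal/mol. Then I note a reaction energy in electronic energy between the separate, relaxed molecules of the two sides at M06-2X/6-31G(d)//B3LYP-D3(BJ)/def2-SVP in the gas phase that comes to -46.9 kcal/mol. I set next to it a reaction energy in electronic energy between the separate, relaxed molecules of the two sides at M06-2X/6-311+G(d,p)//B3LYP-D3(BJ)/def2-SVP in the gas phase that comes to -42.7 kcal/mol. Then there is a reaction energy in electronic energy between the separate, relaxed molecules of the two sides at M06-2X/def2-TZVP//B3LYP-D3(BJ)/def2-SVP in the gas phase that comes to -43.5 kcal/mol. I close with a reaction energy in electronic energy between the separate, relaxed molecules of the two sides at PBE0-D3(BJ)/def2-SVP//B3LYP-D3(BJ)/def2-SVP in the gas phase that comes to -44.5 kcal/mol.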